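Start with me at the reactant end of the path, where every bond stands as drawn: `C/[N+:5]([O-:4])=[CH:9]/C1CC1.COC(=O)[C:3]#[N:8]>>COC(=O)[C:3]1=[N:8][C@@H:9](C2CC2)[N:5](C)[O:4]1`. On the left you see two molecules, and it pays to read each one atom by atom. In the nitrone, N5 carries a methyl group and a formal positive charge, and it is bonded to O4, which bears the formal negative charge. N5 is also double-bonded to C9, and C9 holds one hydrogen and a cyclopropyl group. In the other molecule, C3 is triple-bonded to N8, and C3 carries the methyl ester group. As drawn, from left to right, this step is a 1,3-dipolar cycloaddition of a nitrone to a cyano group.

Now read the right-hand side with the same care. C9 is bonded to N8, and O4 is bonded to C3. So two bonds form, C9-N8 and O4-C3. C9-N5 drops to a single bond, and N8-C3 drops to a double bond. Go round the new ring and you pass C3, N8, C9, N5 and O4 in turn. The product holds a five-membered ring with one oxygen and two nitrogens in it. The methyl group, the cyclopropyl group and the ester group all stay where they were, and the formal charges are gone from the drawing.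

You now have the full list of changes, so take the path from its reactant end. Two conventions come along with you. First, by bond order is meant the Wiberg bond order in the IAO basis. Second, unless the sentence names something else, read every energy as electronic energy at B3LYP-D3(BJ)/def2-SVP in the gas phase and every barrier as measured from the complex of the two partners. Along the path the bonds change in one stage.

Keep your eye on two pairs of atoms, C9 with N8 and O4 with C3. 3% of the way along the stretch of the path in which the bonds change, the electronic energy at B3LYP-D3(BJ)/def2-SVP in the gas phase lies 6.3 kcal/mol above the complex of the two partners; C9-N8 measures 2.61 Å (bond order 0.05), O4-C3 measures 2.43 Å (0.07).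

Look at C9 and N8 again, and at O4 and C3. 49% of the way along that stretch, the energy lies at 18.7 kcal/mol; C9-N8 measures 2.12 Å (bond order 0.31), O4-C3 measures 1.90 Å (0.38). The path goes on beyond the point at 49% of that stretch: the energy there is still 32.2 kcal/mol above the minimum at the product end of the path. The step as a whole comes out with a -13.5 kcal/mol reaction energy at B3LYP-D3(BJ)/def2-SVP in the gas phase, in electronic energy, between the minima at the two ends of the path.

How high is the barrier, then? The calculation gives a 19.2 kcal/mol barrier at B3LYP-D3(BJ)/def2-SVP in the gas phase, in electronic energy, above the complex of the two partners. Right beside it stands an 18.5 kcal/mol barrier at ωB97M-V/def2-TZVP//B3LYP-D3(BJ)/def2-SVP in the gas phase, in electronic energy, above the complex of the two partners.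

Where does the transition state lie? 55% of the stretch of the path in which the bonds change lies before the transition state. Is that early or late? Early or late is judged here by the bond orders: on average the two forming bonds have come 41% of their way at the transition state (early under 40%, late over 60%), which makes it central; the place on the way, in per cent of the stretch, is a second measure.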